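`CC[S+:6]([CH2:5][CH3:3])[CH-:9]c1ccc(C#N)cc1`

Let's start with who sits where on the board. S6 bears a formal positive charge and three carbons: a spectator ethyl group, a second ethyl group made of C5 and C3, and C9. C3 carries H3, and C9 carries the formal negative charge, one hydrogen and a benzene ring with a cyano group at the para position. We write the whole step out: `CC[S+:6]([CH2:5][CH3:3])[CH-:9]c1ccc(C#N)cc1>>[CH2:3]=[CH2:5].CC[S:6][CH2:9]c1ccc(C#N)cc1`. Reading the two sides, H3-C9 forms, H3-C3 breaks, C5-S6 breaks and C3-C5 rises to a double bond.

As drawn, from left to right, this step is an alpha',beta elimination of a free sulfonium ylide over five centres, the ylide carbon taking the beta hydrogen, giving an alkene and a sulfide.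

The forecaster reasoned that C9 would act as an internal base and pull H3 off C3 in a five-atom ring. The forecaster argued that this cyclic arrangement would cost energy by forcing H3 and the departing sulfur into an eclipsed relationship. The forecaster judged that the ylide carbon would be a poor base because the ring and the cyano group should drain its lone pair. The sulfonium center was expected to be a good leaving group against this. On the energy of the whole step the forecaster reasoned that collapsing the charges into two neutral molecules would be worth a good deal. It judged the bond bookkeeping to be roughly even, so the driving force should come mainly from neutralization and the stable sulfide. It expected the step to run downhill.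

Before we write any energy on the board, we fix the convention: unless the sentence names something else, read every energy as electronic energy at ωB97M-V/def2-TZVP on geometries from B3LYP-D3(BJ)/def2-SVP in the gas phase and every barrier as measured from the reactant at its lowest located minimum. The calculation gives the step a barrier of 25.4 kcal/mol in electronic energy above the reactant at its lowest located minimum at ωB97M-V/def2-TZVP//B3LYP-D3(BJ)/def2-SVP in the gas phase. The blind forecast of 28.0 kcal/mol for the barrier in electronic energy above the reactant at its lowest located minimum at ωB97M-V/def2-TZVP//B3LYP-D3(BJ)/def2-SVP in the gas phase lies 2.6 kcal/mol over the calculated value.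

That figure is bare electronic energy, and we now walk through the other kinds of energy for the same saddle point. With zero-point energy in the count, we write a barrier of 22.7 kcal/mol in electronic energy with zero-point energy above the reactant at its lowest located minimum at ωB97M-V/def2-TZVP//B3LYP-D3(BJ)/def2-SVP in the gas phase. Enthalpy brings us to a barrier of 22.3 kcal/mol in enthalpy above the reactant at its lowest located minimum at ωB97M-V/def2-TZVP//B3LYP-D3(BJ)/def2-SVP in the gas phase. The harmonic free energy stands at a barrier of 23.3 kcal/mol in free energy (harmonic, 1 atm) above the reactant at its lowest located minimum at ωB97M-V/def2-TZVP//B3LYP-D3(BJ)/def2-SVP in the gas phase. Treating the low modes after Grimme, we arrive at a barrier of 23.2 kcal/mol in free energy (low modes after Grimme, 1 atm) above the reactant at its lowest located minimum at ωB97M-V/def2-TZVP//B3LYP-D3(BJ)/def2-SVP in the gas phase. The standard state of a free energy for dissolved species is the reference concentration at which every species is counted, and a pressure serves the same purpose for a gas. On the molar reference the harmonic treatment gives a barrier of 23.3 kcal/mol in free energy (harmonic, 1 M) above the reactant at its lowest located minimum at ωB97M-V/def2-TZVP//B3LYP-D3(BJ)/def2-SVP in the gas phase. The Grimme treatment on that reference gives a barrier of 23.2 kcal/mol in free energy (low modes after Grimme, 1 M) above the reactant at its lowest located minimum at ωB97M-V/def2-TZVP//B3LYP-D3(BJ)/def2-SVP in the gas phase.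

Now we hold the structures and change the method. Keeping the structures of the saddle point and of the minima on both sides as B3LYP-D3(BJ)/def2-SVP gave them, the barrier in electronic energy above the reactant at its lowest located minimum in the gas phase is 15.8 kcal/mol at B3LYP-D3(BJ)/def2-SVP, 16.5 kcal/mol at B3LYP-D3(BJ)/6-31G(d), 21.2 kcal/mol at ωB97X-D/def2-SVP, 24.9 kcal/mol at ωB97X-D/def2-TZVP and 25.4 kcal/mol at ωB97M-V/def2-TZVP. We take the shifts one at a time, and in electronic energy in the gas phase, the change from B3LYP-D3(BJ)/def2-SVP to B3LYP-D3(BJ)/6-31G(d)//B3LYP-D3(BJ)/def2-SVP moves the barrier, counted from the reactant at its lowest located minimum, by 0.7 kcal/mol: the two values count as about the same. Next on the board, in electronic energy in the gas phase, the change from B3LYP-D3(BJ)/def2-SVP to ωB97X-D/def2-SVP//B3LYP-D3(BJ)/def2-SVP raises the barrier, counted from the reactant at its lowest located minimum, by 5.4 kcal/mol. Then, in electronic energy in the gas phase, the change from B3LYP-D3(BJ)/def2-SVP to ωB97X-D/def2-TZVP//B3LYP-D3(BJ)/def2-SVP raises the barrier, counted from the reactant at its lowest located minimum, by 9.1 kcal/mol.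

Where does the step lead? The step has a reaction energy that comes to -18.5 kcal/mol in electronic energy between the minima at the two ends of the path at ωB97M-V/def2-TZVP//B3LYP-D3(BJ)/def2-SVP in the gas phase. We note a reaction energy that comes to -19.3 kcal/mol in electronic energy between the minima at the two ends of the path at B3LYP-D3(BJ)/def2-SVP in the gas phase. We also note a reaction energy that comes to -16.1 kcal/mol in electronic energy between the separate, relaxed molecules of the two sides at ωB97M-V/def2-TZVP//B3LYP-D3(BJ)/def2-SVP in the gas phase. The blind forecast of -18.0 kcal/mol for the reaction energy in electronic energy between the separate, relaxed molecules of the two sides at ωB97M-V/def2-TZVP//B3LYP-D3(BJ)/def2-SVP in the gas phase lies 1.9 kcal/mol under the calculated value and counts as a hit.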